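How far does the barrier of this step differ between two kinds of calculation on one set of geometries, where does the step lie within its class, and what allowance does that leave for a next step?

In `CC[n:6]1[n:5][c:4](C(OC)OC)[o:7][c:8]1=O>>CC[N-:6][N+:5]#[C:4]C(OC)OC.O=[C:8]=[O:7]`, an ethyl group sits on N6, a dimethoxymethyl group sits on C4, and C8 carries a carbonyl oxygen outside the ring. As drawn, from left to right, this step is a loss of carbon dioxide from a 1,3,4-oxadiazol-2(3H)-one to a nitrile imine. The reactant is a five-membered ring of N6, N5, C4, O7 and C8, with N5 bonded to N6 and O7 bridging C4 and C8. Two bonds break, C4-O7 and N6-C8, and the ring opens at both, releasing C8, O7 and the carbonyl oxygen as carbon dioxide. In that new molecule, C8-O7 rises to a double bond. The other product is an open chain in which C4-N5 rises to a triple bond, N5 bears a positive formal charge and N6 bears a negative one.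

On geometries from B3LYP-D3(BJ)/def2-SVP throughout: electronic energies in the gas phase, with barriers from the reactant at its lowest located minimum. At B3LYP/def2-SVP this step's barrier is 55.5 kcal/mol, at B3LYP-D3(BJ)/def2-SVP 55.9 kcal/mol: a move by +0.4 kcal/mol. That move has a median of +0.1 kcal/mol in its class (111 steps computed alike) and runs from -0.3 kcal/mol to +0.2 kcal/mol in eight of ten: this step lies over the upper end of that span. Little comes from the class's median move, +0.1 kcal/mol, so look to the allowance; the barrier at B3LYP-D3(BJ)/def2-SVP of a next step computed alike is estimated by its barrier at B3LYP/def2-SVP with the class's median added, give or take 0.4 kcal/mol: among the steps counted the allowance covered eight of ten or more. The bare distance between this step's two barriers is 0.4 kcal/mol; the class's median added gives a sum of 55.6 kcal/mol, 0.3 kcal/mol away: within the allowance; the allowance is the greater distance from the median to an end of the span, so a step past the end nearer the median may still lie within it. This step is itself among the 111 steps counted.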